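Look at the chain in `CNC(=O)[CH2:3][CH2:4][O:6][C:8](C)=[O:1]`: C3 carries the methylamide carbonyl group, and C4 carries O6, the oxygen of an acetate ester. The ester carbon C8 bears a methyl group and the carbonyl oxygen O1. The whole step as drawn is `CNC(=O)[CH2:3][CH2:4][O:6][C:8](C)=[O:1]>>CNC(=O)[CH:3]=[CH2:4].C[C:8](=[O:6])[OH:1]`. The step drawn here, read from left to right, is an ester pyrolysis (syn elimination of an acid from a carboxylic or carbonic ester).

The starting material is one molecule, with a two-carbon link between the amide group and the ester group. Two molecules stand on the product side. One is `[CH2:4]=[CH:3]C(=O)NC`, the methylamide of acrylic acid, an alkene with the amide carbonyl group on C3 and a methylene end at C4. The other is `C[C:8](=[O:6])[OH:1]`, acetic acid. H3 passes from C3 to O1: H3-O1 is the new bond, and H3-C3 is gone. C4-O6 breaks, and that cuts the acetate off the chain. C3-C4 rises to a double bond. O6-C8 rises to a double bond, and C8-O1 drops to a single bond. O6 is the carbonyl oxygen of the acid, and O1 carries the former H3. C3 bears two hydrogens in the reactant, H3 and one other, and C4 bears two. At the transition state, the reacting atoms form a ring of six atoms.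

Both levels are run on one set of geometries, from B3LYP-D3(BJ)/def2-SVP; each reaction energy is taken between the separate, relaxed molecules of the two sides; the energies are electronic, in the gas phase. This step's reaction energy is 14.7 kcal/mol at B3LYP/def2-SVP and 20.4 kcal/mol at B3LYP-D3(BJ)/def2-SVP: the reaction energy shifts by +5.7 kcal/mol. Among the 220 steps counted for this class, the shift has its median at +4.8 kcal/mol; +3.9 kcal/mol to +6.5 kcal/mol holds eight of ten; this step is among those counted and lies inside that span. For a further step of this class, add 4.8 kcal/mol to its reaction energy at B3LYP/def2-SVP to estimate the one at B3LYP-D3(BJ)/def2-SVP, allowing 1.7 kcal/mol, that span's farthest reach from its median; that margin is on the change of level alone. On this step: 14.7 kcal/mol plus 4.8 kcal/mol gives 19.5 kcal/mol, against 20.4 kcal/mol at B3LYP-D3(BJ)/def2-SVP; 0.9 kcal/mol apart, inside the margin.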